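`COc1ccc([N:9]=[N+:3]=[N-:4])cc1.C[C:7]#[CH:2]>>COc1ccc(-[n:9]2[n:3][n:4][cH:2][c:7]2C)cc1`

`O=[N+]([O-])c1cccc([N:9]=[N+:3]=[N-:4])c1.C[C:7]#[CH:2]>>C[c:7]1[n:9](-c2cccc([N+](=O)[O-])c2)[n:3][n:4][cH:2]1`

The two reactions drawn here belong to one class: read from left to right, each is a 1,3-dipolar cycloaddition of an azide to an alkyne.

The single change between the two structures is the group on N9: a 4-methoxyphenyl ring in the 4-methoxyphenyl member, a 3-nitrophenyl ring in the 3-nitrophenyl member. This aryl ring sits directly on N9, an atom of one of the new bonds. The methoxy and nitro groups themselves stand further off, on carbons of that ring: the methoxy group on the carbon opposite the one bonded to N9, the nitro group on a carbon separated from that one by one ring carbon. The partner is propyne in both members, with a methyl group on C7 and a hydrogen on C2. In each aryl azide the chain runs N9, N3, N4, with a positive formal charge drawn on N3 and a negative one on the terminal N4. In both members two bonds form: N9-C7 and N4-C2. The two ends of the azide chain are thereby joined to the two carbons of the triple bond. No bond is drawn as breaking: N9-N3, N3-N4 and C7-C2 stay in place as bonds of the new ring. Each product is a triazole, a ring of five atoms in the order N9, N3, N4, C2, C7. Its aryl group stands on N9 and its methyl group on the neighbouring C7, while C2 keeps its hydrogen.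

All barriers here are electronic energies in the gas phase; gaps of 1.0 kcal/mol or less are left uncalled; the zero of both barriers is the separated molecules; no structure is optimised anew for either level: the geometries are those of B3LYP-D3(BJ)/def2-SVP.

At B3LYP-D3(BJ)/def2-SVP, the 4-methoxyphenyl member has a barrier of 14.5 kcal/mol and the 3-nitrophenyl member one of 13.2 kcal/mol; the 3-nitrophenyl member's is the lower by 1.3 kcal/mol.

At ωB97M-V/def2-TZVP the calculation gives 20.2 kcal/mol for the 4-methoxyphenyl member and 19.6 kcal/mol for the 3-nitrophenyl member; with 0.6 kcal/mol between the two, the barriers are too close to call.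

The 4-methoxyphenyl member's barrier moves by +5.7 kcal/mol from B3LYP-D3(BJ)/def2-SVP to ωB97M-V/def2-TZVP, the 3-nitrophenyl member's by +6.4 kcal/mol; taken as the 3-nitrophenyl member's barrier less the 4-methoxyphenyl member's, the gap is -1.3 kcal/mol at B3LYP-D3(BJ)/def2-SVP and -0.6 kcal/mol at ωB97M-V/def2-TZVP, a move of 0.7 kcal/mol.

Taking the counted pairs of the class together, 420 pairs of 327 reactions, the sizes of the moves have these medians: 6.0 kcal/mol for a barrier, 0.4 kcal/mol for a gap; for eight of ten gaps the move is 0.7 kcal/mol or less; among the 226 pairs with a called gap at B3LYP-D3(BJ)/def2-SVP the order is the same at ωB97M-V/def2-TZVP for 192, the other way round for 1 and too close to call for 33; this pair is one of those counted.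

If a further pair of this class is in question, the gap at B3LYP-D3(BJ)/def2-SVP carries over to ωB97M-V/def2-TZVP as it is, within 0.7 kcal/mol in eight cases of ten; a barrier by itself moves by 6.0 kcal/mol in the median, at least twice as far as a gap (0.4 kcal/mol); none of these numbers says how accurate either level is.

Here the gap moves by 0.7 kcal/mol and so lies within the 0.7 kcal/mol that eight of ten keep; and the order that is called at B3LYP-D3(BJ)/def2-SVP cannot be called at ωB97M-V/def2-TZVP.

How often such an estimate holds was counted on some computed cases of the class; for further cases it may hold less often.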